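We begin at the reactant end of the path, with the two partners as drawn on the board. The whole step reads `[CH2:6]=[O+:8][O-:9].FC(F)C[OH:7]>>FC(F)C[O:7][CH2:6][O:8][OH:9]`.

The step drawn here, read from left to right, is a gas-phase addition of the O-H bond of a single water or alcohol molecule across a carbonyl oxide.

Let us read the left side atom by atom. In the carbonyl oxide, C6 carries two hydrogens and a double bond to O8. O8 bears the formal positive charge and a single bond to O9, and O9 bears the formal negative charge. In the alcohol, O7 holds H7 and is joined to a methylene carbon, and the neighbouring carbon carries two fluorines and one hydrogen.

Now the right side. O7 is bonded to C6 and to that methylene carbon, and the former H7 is bonded to O9, so one chain runs from the fluorinated carbon through O7, C6, O8 and O9 to H7, with no formal charge left anywhere. Setting the two sides against each other, we count two bonds that form, C6-O7 and O9-H7, and one that breaks, O7-H7. C6-O8 drops to a single bond.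

We fix our terms now. Energies are given in electronic energy at B3LYP-D3(BJ)/def2-SVP in the gas phase, unless something else is named, and a barrier is counted from the complex of the two partners. The charges are IAO charges and the bond orders are of Wiberg's kind, in the IAO basis.

Three labelled bonds carry the story, so we keep our eyes on C6-O7, O9-H7 and O7-H7 at each place where we stop. 2% into the stretch of the path in which the bonds change, the electronic energy at B3LYP-D3(BJ)/def2-SVP in the gas phase stands at 4.1 kcal/mol above the complex of the two partners; C6-O7 is 2.35 Å long (bond order 0.13), O9-H7 is 1.66 Å long (0.16), O7-H7 is 1.01 Å long (0.71).

Where does the transition state lie? The transition state comes at 27% of the stretch of the path in which the bonds change. How far have the bond changes come there? Judged by how far the bond changes have come at the transition state, 23% on average (under 40% early, over 60% late), the transition state is early; the per cent of the stretch says where it lies on the way, which is another measure.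

How high is the transition state? The calculation gives a barrier of 5.9 kcal/mol in electronic energy above the complex of the two partners at B3LYP-D3(BJ)/def2-SVP in the gas phase. Beside it stands a barrier of 4.8 kcal/mol in electronic energy above the complex of the two partners at ωB97M-V/def2-TZVP//B3LYP-D3(BJ)/def2-SVP in the gas phase.

Now H7, the atom that moves from O7 to O9. Do O9-H7 and O7-H7 change together, or one after the other? Along the path O9-H7 and O7-H7 change together. And how do these two bonds compare at the transition state? At the transition state, O9-H7 and O7-H7 are about equally far along. At what point of the path is each of the three bonds half changed? C6-O7 is half changed at 39% of the stretch of the path in which the bonds change, O9-H7 is half changed at 38% of that stretch, and O7-H7 is half changed at 39% of that stretch. The path has a single stage.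

We look again at C6-O7, O9-H7 and O7-H7, this time on the product side of the transition state. 51% into the stretch of the path in which the bonds change, the electronic energy at B3LYP-D3(BJ)/def2-SVP in the gas phase stands at 5.6 kcal/mol below the complex of the two partners; C6-O7 is 1.89 Å long (bond order 0.63), O9-H7 is 1.02 Å long (0.68), O7-H7 is 1.51 Å long (0.20). The point at 51% of that stretch is not the path's end: its energy stands 31.3 kcal/mol above the minimum at the product end of the path. The step has a reaction energy in electronic energy between the minima at the two ends of the path at B3LYP-D3(BJ)/def2-SVP in the gas phase that comes to -36.9 kcal/mol.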